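`COc1cccc[c:3]1[O:8][C:4](SC)=[S:5]>>COc1cccc[c:3]1[S:5][C:4](SC)=[O:8]`

`CS[C:4](=[S:5])[O:8][c:3]1ccccc1[N+](=O)[O-]>>CS[C:4]([S:5][c:3]1ccccc1[N+](=O)[O-])=[O:8]`

As drawn, from left to right, either reaction is a 1,3 shift of an aryl group from oxygen to sulfur in O-aryl thiono compounds.

A single group separates the two reactions: the methoxy member carries a methoxy group on the benzene ring where the nitro member carries a nitro group. In each member that group stands on the ring carbon next to C3, the ring carbon that bears O8. It therefore sits beside a reacting atom, on a carbon that itself gains and loses no bond as drawn. The rest of the two reactants is the same drawn unit: a benzene ring joined through O8 to C4, with C4 double-bonded to S5 and single-bonded to the sulfur of a methylsulfanyl group. That sulfur and its methyl group stay attached to C4 throughout the drawing. In both reactions C3-S5 forms and C3-O8 breaks. O8-C4 rises to a double bond, and C4-S5 drops to a single bond. Each product is an isomer of its reactant: the ring is joined through S5 to C4, and C4 carries O8 as a carbonyl oxygen along with the methylsulfanyl group.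

The zero of both barriers is the reactant at its lowest located minimum; both kinds of energy rest on the geometries computed at B3LYP-D3(BJ)/def2-SVP, and the harmonic frequencies are computed there too; gaps of 1.0 kcal/mol or less are left uncalled; every barrier below is computed at B3LYP-D3(BJ)/def2-SVP in the gas phase; a free energy here means 298.15 K and an ideal gas at 1 atm for every molecule.

The methoxy member's barrier stands at 41.5 kcal/mol and the nitro member's at 36.2 kcal/mol in electronic energy; the nitro member's is the lower by 5.3 kcal/mol.

In free energy, the methoxy member has a barrier of 40.6 kcal/mol and the nitro member one of 35.1 kcal/mol; between the two lies a gap of 5.5 kcal/mol, the nitro member being the lower.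

Between electronic energy and free energy the two barriers move by -0.9 kcal/mol (the methoxy member) and -1.1 kcal/mol (the nitro member); the gap, the nitro member's barrier less the methoxy member's, goes from -5.3 kcal/mol to -5.5 kcal/mol: a move of 0.2 kcal/mol.

Among 43 counted pairs that 48 reactions of the class form, the same change of the kind of energy moves a barrier by 1.2 kcal/mol in the median and a pair's gap by 0.3 kcal/mol, sizes without sign; eight of ten gaps move by 0.5 kcal/mol or less; of the 13 pairs whose gap is called in electronic energy, the order in free energy is the same in 12, the reverse in none and too close to call in 1; the count takes in this pair too.

When a further pair of the class is taken up, the gap in free energy is usually found within 0.5 kcal/mol of the gap in electronic energy; the barriers themselves move at least twice as far: 1.2 kcal/mol in the median against 0.3 kcal/mol; these numbers leave aside how near the harmonic treatment comes to the truth.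

The gap of this pair moves by 0.2 kcal/mol, which lies within the 0.5 kcal/mol that covers eight cases of ten; and the order stands: the lower barrier is the nitro member's in electronic energy and in free energy.

How often such an estimate holds was counted on some computed cases of the class; for further cases it may hold less often.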